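On seeing `CCO[CH:3]1[CH:6]=[CH:9][CH:4]=[CH:2]1` beside `CCO[C:3]1=[CH:6][CH:9]=[CH:4][CH2:2]1`, the forecaster thought of a hydrogen passing between two neighbouring carbons of a cyclopentadiene ring. As drawn, the ring has five carbon atoms. C3 is its saturated member and carries both the ethoxy group and H3. C2 is a ring neighbour of C3 and belongs to the diene. In the labelled reaction `CCO[C@H:3]1[CH:6]=[CH:9][CH:4]=[CH:2]1>>CCO[C:3]1=[CH:6][CH:9]=[CH:4][CH2:2]1` the bond H3-C3 breaks and the bond H3-C2 forms. In the product C3 is an alkene carbon that still bears the ethoxy oxygen, and C2 is the saturated ring member.

The forecaster pictured a single motion in which the hydrogen would bridge the two carbons while the double bonds moved round the ring. The forecaster reasoned that the oxygen lone pairs could reach the conjugated system only in the product, so that the product should be the more stable side. The forecaster inferred that the breaking bond should therefore be the shorter of the two partial bonds. It reasoned further that both partial bonds would stay alike in length and that both carbons would lie partway between their two hybridisations, so that the transition state should be central. For the height of the barrier, the forecaster argued that the five-membered ring would keep the two carbons close and suitably placed, and that the oxygen on the carbon giving up the hydrogen should take something off the value of the unsubstituted ring.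

The optimised saddle point is characterised by a single imaginary frequency of 1225i cm-1. The geometry around the migrating hydrogen comes next, beginning with the new contact. In the calculation the hydrogen stands over the ring edge with an H3-C2 distance of 1.37 Å at the transition state, against an H3-C2 distance of 1.11 Å at the product end of the path. For this bond, the blind forecast of 1.44 Å for H3-C2 at the transition state was 0.07 Å too long, which counts as a hit. On the side of the ethoxy-bearing carbon, the structure has an H3-C3 distance of 1.12 Å at the reactant end of the path and an H3-C3 distance of 1.30 Å at the transition state. The forecast of 1.37 Å for H3-C3 was 0.07 Å too long, which counts as a hit.

How far the electronic change has come is a separate question, and it needs a definition: by bond order is meant the Wiberg bond order in the IAO basis, by charge the IAO charge, at B3LYP-D3(BJ)/def2-SVP. The hydrogen is shared as H3-C2 with a bond order of 0.39 at the transition state and H3-C3 with a bond order of 0.47. Around the ring, the computed structure contains C3-C6 with a bond order of 1.26, C9-C4 with a bond order of 1.42 and C6-C9 with a bond order of 1.48. The remaining ring bond of the set appears as C4-C2 with a bond order of 1.40. Expressed as progress, the two forming and breaking bonds have made 45% of their change in bond order on average. The saddle point also carries a synchronicity of 0.94 at the transition state, and along the path the bonds change in one stage. Regarding its place on the path, the blind forecast that the transition state would be central holds: the transition state is central.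

The energies remain. Their convention is this: barriers are counted from the minimum at the reactant end of the path; unless something else is named they are given in free energy (harmonic, 1 atm), in the gas phase, at ωB97M-V/def2-TZVP//B3LYP-D3(BJ)/def2-SVP. The two ends of the path are separated by a reaction energy of -10.2 kcal/mol in free energy (harmonic, 1 atm) between the minima at the two ends of the path at ωB97M-V/def2-TZVP//B3LYP-D3(BJ)/def2-SVP in the gas phase. The medium was varied as well: going from the gas phase to the SMD (solvation model based on density) continuum model of acetonitrile at B3LYP-D3(BJ)/def2-SVP, in electronic energy, lowers the barrier, counted from the reactant at its lowest located minimum, by 1.1 kcal/mol. Between reactant minimum and saddle point the calculation places a 20.2 kcal/mol barrier in free energy (harmonic, 1 atm) above the minimum at the reactant end of the path at ωB97M-V/def2-TZVP//B3LYP-D3(BJ)/def2-SVP in the gas phase. On the climb itself, the blind forecast of 24.0 kcal/mol for the barrier in free energy (harmonic, 1 atm) above the minimum at the reactant end of the path at ωB97M-V/def2-TZVP//B3LYP-D3(BJ)/def2-SVP in the gas phase was 3.8 kcal/mol too high.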